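`[N-:8]=[N+:7]=[O:6].Fc1cc(F)cc(C[C:3]#[CH:2])c1`

Five atoms make up the ring in which the bonds change: O6, N7 and N8 from one molecule, C2 and C3 from the other. The chain is `[N-:8]=[N+:7]=[O:6]`, with N7 in the middle, N8 at one end and O6 at the other. The alkyne is `Fc1cc(F)cc(C[C:3]#[CH:2])c1`. C2 is its terminal carbon and carries a hydrogen. C3 is the inner carbon and carries the methylene link to the ring with two fluorines. For someone who has to make one of these rings, the drawing is a matter of pairing: each end of the chain has to find one alkyne carbon, and there are two ways to do it.

One way runs `[N-:8]=[N+:7]=[O:6].Fc1cc(F)cc(C[C:3]#[CH:2])c1>>Fc1cc(F)cc(C[c:3]2[n:8][n:7][o:6][cH:2]2)c1`. O6-C2 forms and N8-C3 forms, and the product is `Fc1cc(F)cc(Cc2conn2)c1`, with the substituted carbon at nitrogen. The other way runs `[N-:8]=[N+:7]=[O:6].Fc1cc(F)cc(C[C:3]#[CH:2])c1>>Fc1cc(F)cc(C[c:3]2[o:6][n:7][n:8][cH:2]2)c1`. O6-C3 forms and N8-C2 forms, and the product is `Fc1cc(F)cc(C[c:3]2[cH:2][n:8][n:7][o:6]2)c1`, with the substituted carbon at oxygen. Each product is a five-membered ring with one oxygen, two neighbouring nitrogens and two carbons, and the triple bond between C2 and C3 is lost in both. The two isomers differ in which ring neighbour C3 has: N8 in one, O6 in the other. The methylene link and the two fluorines stay where they are on both sides of the arrow.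

That leaves three plain questions for anyone choosing a route to one isomer. How long are the new bonds at each transition state? How high is each barrier, counted from the same two molecules? Does the calculation separate the two paths, or does it leave them side by side?

Start with the path that puts the substituted carbon at nitrogen. Here O6 meets C2 and N8 meets C3 inside the five-atom ring, and the optimised structure has O6-C2 at 2.12 Å and N8-C3 at 2.05 Å at the transition state of the substituted carbon at nitrogen path. A measure comes in now: bond orders are Wiberg bond orders in the IAO basis, at B3LYP-D3(BJ)/def2-SVP. How far have the two forming bonds come? On average the two forming bonds stand at 27% of their change in bond order at the transition state of the substituted carbon at nitrogen path.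

Now the other path, with the substituted carbon at oxygen. The partners swap: O6 meets C3 and N8 meets C2 in the same kind of five-atom ring. The optimised structure here has O6-C3 at 2.17 Å and N8-C2 at 2.01 Å at the transition state of the substituted carbon at oxygen path. The same question goes to this structure, and on average the two forming bonds stand at 27% of their change in bond order. Where does each saddle point stand between the starting molecules and the product? The transition state is early in both paths.

Now for the height of each path. Both start from the same two molecules, the chain and the alkyne. The ground rule for the energies: the level is ωB97M-V/def2-TZVP//B3LYP-D3(BJ)/def2-SVP in the gas phase and the energies are given in electronic energy, unless something else is named; a barrier is counted from the separated molecules. Each path has its barrier, and the barrier in electronic energy above the separated molecules at ωB97M-V/def2-TZVP//B3LYP-D3(BJ)/def2-SVP in the gas phase on the substituted carbon at oxygen path, 28.3 kcal/mol, and that on the substituted carbon at nitrogen path, 29.1 kcal/mol, are about the same. The gap is the next thing a chemist looks at, and the barrier in electronic energy above the separated molecules at ωB97M-V/def2-TZVP//B3LYP-D3(BJ)/def2-SVP in the gas phase of the substituted carbon at nitrogen path and that of the substituted carbon at oxygen path lie 0.8 kcal/mol apart, which counts as about the same. On the choice between the two isomers, the substituted carbon at oxygen path and the substituted carbon at nitrogen path lie too close to name a winner.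

The products have their own energies. Each ring stands at the end of its path, and the reaction energy in electronic energy between the separate, relaxed molecules of the two sides at ωB97M-V/def2-TZVP//B3LYP-D3(BJ)/def2-SVP in the gas phase on the substituted carbon at oxygen path, -45.8 kcal/mol, and that on the substituted carbon at nitrogen path, -45.3 kcal/mol, are about the same.

What still tells the two transition states apart? One further number, the synchronicity, describes how evenly the two forming bonds share the change at each saddle point. The synchronicity at the transition state of the substituted carbon at oxygen path, 0.82, is smaller than that at the transition state of the substituted carbon at nitrogen path, 0.91. The barriers can also be read at the level used for the structures, and the reader can set these beside the pair above: the barrier in electronic energy above the separated molecules at B3LYP-D3(BJ)/def2-SVP in the gas phase on the substituted carbon at oxygen path, 22.7 kcal/mol, is lower than that on the substituted carbon at nitrogen path, 23.8 kcal/mol.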